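The groups at the reacting atoms can be read off the drawing: `CS[C:3]1=[CH:10][C@:11]2(C)[CH:4]=[CH:9][C@H:7]1[C:8](=O)[O:2]2>>CS[c:3]1[cH:7][cH:9][cH:4][c:11](C)[cH:10]1.O=[C:8]=[O:2]`. The step drawn here, read from left to right, is a retro-Diels-Alder loss of carbon dioxide from the bicyclic adduct of a 2-pyrone and an alkyne. The reactant is a bicycle with C7 and C11 as its bridgeheads. Three bridges join them: C3 and C10, C9 and C4, and the ester bridge of C8 and O2. C7 carries one hydrogen and is bonded to C3, C9 and C8. C11 carries a methyl group and is bonded to C10, C4 and O2. The methylthio group sits on C3, next to C7, and C10 carries one hydrogen. C8 is a carbonyl carbon. Two bonds break, C7-C8 and C11-O2, and none forms. The unit of C8 and O2 leaves as carbon dioxide, in which O2-C8 rises to a double bond. The six remaining ring carbons make up a benzene ring. C7-C9, C7-C3, C4-C11 and C11-C10 gain double-bond character. C9-C4 and C3-C10, double as drawn in the reactant, become bonds of that benzene ring. A solvent model enters by single points alone, on the geometries optimised in the gas phase; as its zero a barrier has the reactant at its lowest located minimum; the barriers told here are electronic energies, all at B3LYP-D3(BJ)/def2-SVP. For this step a barrier of 10.0 kcal/mol in the gas phase stands beside one of 8.7 kcal/mol in a conductor-like polarizable continuum model of acetonitrile, a shift of -1.3 kcal/mol with the change of medium. With 367 steps of this class counted, the shifts centre on a median of -1.0 kcal/mol, with eight of ten inside -1.8 kcal/mol to -0.2 kcal/mol; this step, itself counted, lies within that span. Where a further step of this class comes in, the barrier in the conductor-like model of acetonitrile is estimated as the one in the gas phase less 1.0 kcal/mol; that estimate has a margin of 0.8 kcal/mol, the farthest that the span runs from its median; the margin tells how well the one medium's barrier can stand in for the other's, nothing on the continuum model's accuracy; with 0.8 kcal/mol of margin on 1.0 kcal/mol, eight cases of ten share the sign of the shift, while its size runs from -1.8 kcal/mol to -0.2 kcal/mol. Worked through for this step, 10.0 kcal/mol less 1.0 kcal/mol equals 9.0 kcal/mol, while the conductor-like model of acetonitrile gives 8.7 kcal/mol, a distance of 0.3 kcal/mol, inside the margin; without the 1.0 kcal/mol of the rule the gap is 1.3 kcal/mol.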